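We begin at the reactant end of the path, at the minimum, with the ring closed. Here is the step as drawn, with its labels: `CO[C@H:4]1[C:7](=O)[CH:6]=[C:2]1c1cc(F)cc(F)c1>>CO/[CH:4]=[C:2](/c1cc(F)cc(F)c1)[CH:6]=[C:7]=O`. Let us read the left side slowly. The reactant holds a four-membered ring. Going round it we meet C4, C7, C6 and C2, and C2 joins back to C4. C4 carries a methoxy group and one hydrogen, and it is a stereocentre as drawn. C7 is the carbonyl carbon. C6 carries one hydrogen and is doubly bonded to C2. C2 carries the aryl ring, a phenyl group with two fluorines, and that ring is drawn alike on both sides.

Now the right side. The ring is gone, and a chain runs from the methoxy carbon C4 through C2 and C6 to C7. C7-C4 breaks. C6-C2 drops to a single bond. C2-C4 rises to a double bond. C7-C6 rises to a double bond, and C7 keeps its oxygen, so C7 carries two double bonds on the right, one to C6 and one to oxygen.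

The step drawn here, read from left to right, is an electrocyclic ring opening of a cyclobutenone to a vinylketene.

Two conventions go in the corner of the board. The level is B3LYP-D3(BJ)/def2-SVP in the gas phase and the energies are given in electronic energy, unless something else is named; a barrier is counted from the minimum at the reactant end of the path. The bond orders are of Wiberg's kind, in the IAO basis and the charges are IAO charges. The path runs in one stage.

The bond to watch is C7-C4, the one that breaks, with C4 and C7 as the pair we keep in view. In the calculation, 6% of the way along the stretch of the path in which the bonds change the electronic energy at B3LYP-D3(BJ)/def2-SVP in the gas phase lies 15.6 kcal/mol above the minimum at the reactant end of the path; C7-C4 measures 1.71 Å (bond order 0.81).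

Where does the transition state lie? 49% of the stretch of the path in which the bonds change lies before the transition state.

How high does it stand? The calculation gives a barrier above the minimum at the reactant end of the path, in electronic energy at B3LYP-D3(BJ)/def2-SVP in the gas phase that comes to 32.9 kcal/mol. Beside it we write a barrier above the minimum at the reactant end of the path, in electronic energy at ωB97M-V/def2-TZVP//B3LYP-D3(BJ)/def2-SVP in the gas phase that comes to 37.0 kcal/mol.

And how far has the breaking bond gone at that saddle point? At the transition state the breaking bond stands at 56% of its change in bond order; under 40% counts as early and over 60% as late, so it is central; the per cent of the stretch measures something else, the place on the way.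

At what place in the stretch does C7-C4 reach the midpoint of its change? C7-C4 reaches half of its change at 45% of the stretch of the path in which the bonds change.

Now we look at C7-C4 once more, with C4 and C7 in view. On the computed path, 73% of the way along the stretch of the path in which the bonds change the electronic energy at B3LYP-D3(BJ)/def2-SVP in the gas phase lies 27.2 kcal/mol above the minimum at the reactant end of the path; C7-C4 measures 2.32 Å (bond order 0.18).

The path goes on beyond the point at 73% of that stretch: the energy there is still 26.5 kcal/mol above the minimum at the product end of the path. The step as computed has a reaction energy of 0.7 kcal/mol between the minima at the two ends of the path, in electronic energy at B3LYP-D3(BJ)/def2-SVP in the gas phase.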